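Same on both sides of this step: the fused core with its pair of carbonyls, the amino group on the ring nitrogen between those carbonyls, the chlorine and fluorine on the benzene part, the aminopyrrolidine, and every atom of the difluorophenyl ring.

`O=c1n([c:10](=[O:3])[n:5]([c:7]2[c:9](c(c(F)cc12)N1CC[C@H](N)C1)Cl)-[c:2]1[cH:8]cc(F)c[c:4]1[F:1])N`

Reading the drawing, the difluorophenyl ring hangs on ring nitrogen N5 through C2, and N5-C2 is the axis for this step. No bond forms or breaks: this is the passage of two linked aromatic rings through one plane. Of the four atoms beside the axis, C4 bears a fluorine, C8 bears a hydrogen, C7 belongs to a fused ring and C10 bears a carbonyl oxygen. Going through the plane brings C7 past C8 and C10 past C4. Now a note on method, before the forecast. A neural network potential named OrbMol v2 produced geometries and energies.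

The forecaster looked at the drawing and saw N5 tightly flanked, with the carbonyl carbon C10 and its oxygen O3 on one side and the ring-fusion carbon C7 on the other, where the chlorine on neighbouring C9 leaned toward the aryl ring. With only fluorine F1 and hydrogen H8 as ortho groups, the forecaster set the aryl ring almost perpendicular to the core at the start, clear of both O3 and the chlorine, at little cost given the weak conjugation across an amide-like nitrogen. A tilt away from the chlorine and some puckering of the core were taken to hold the angle just short of a full right angle. In the flat form, H8 had to get past the chlorine side, a severe contact that only bending the chlorine out of plane and splaying the bonds at N5 could relieve. F1 had to get past O3, which added repulsion between two electron-rich atoms to the crowding, yet this pairing kept fluorine away from chlorine and counted as the milder arrangement. Ring buckling and angle opening were expected to absorb much of the strain, but with both flanks still tight the forecaster settled on a sizeable barrier.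

On to what came out, starting with the geometry. The twist about N5-C2 passes from about 65° in the form it leaves to 15° at the saddle and to about 65° in the form it reaches. The guess for the twist at the start, 84°, lay about 19° too wide. The torsion C7-N5-C2-C4 measures 168° at the saddle point. Now the two passing points in turn. Where C7 passes C8, C9···H8 closes to 2.39 Å in the transition structure. Careful with that label: C9 is the ring carbon carrying the chlorine. At the saddle point, where C10 meets C4, O3···F1 is down to 2.52 Å. Then the bonds around the axis. In the form it leaves the angle N5-C2-C8 is 122°, at the saddle point 120°, in the form it reaches 120°. N5-C2 keeps the value 1.43 Å from start to end.

Energies come last.

The scale is gas-phase electronic energy, from the first minimum. The path crosses a saddle point 18.9 kcal/mol above the start. The path began from one starting conformer. The guess of 21.0 kcal/mol for the barrier turned out 2.1 kcal/mol too high. The end lies at 0.3 kcal/mol against the start, which counts as level. The potential approximates ωB97M-V with def2-TZVPD. Last item for these notes. The passage with C7 facing C4 was not computed.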